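In `CS[C:9](=[S:6])[O:7][c:3]1ccccc1C(F)F>>CS[C:9]([S:6][c:3]1ccccc1C(F)F)=[O:7]`, the reacting ring carbon C3 is bonded to two ring carbons and to O7; one of those ring carbons bears a difluoromethyl group, the other a hydrogen. O7 joins the benzene ring to C9, which carries a methylthio group and a double bond to S6. C9 has three neighbours, all of them heteroatoms: S6, O7 and the sulfur of the methylthio group. S6 is terminal, bonded to C9 alone. No atom of the reactant carries a formal charge. As drawn, from left to right, this step is a 1,3 shift of an aryl group from oxygen to sulfur in O-aryl thiono compounds. The bond C3-S6 forms, and C3-O7 breaks. Between the same heteroatoms and C9, C9-S6 drops to a single bond and O7-C9 rises to a double bond. In the product, S6 links the benzene ring to C9, and O7 is the terminal atom, a carbonyl oxygen on C9. Electronic energies in the gas phase, barriers from the reactant at its lowest located minimum; both levels on geometries from B3LYP-D3(BJ)/def2-SVP. +1.4 kcal/mol: by so much this step's barrier moves from B3LYP-D3(BJ)/def2-SVP, 39.7 kcal/mol, to ωB97M-V/def2-TZVP, 41.1 kcal/mol. In its class the 253 steps computed alike have a median move of +1.6 kcal/mol; between +1.0 kcal/mol and +2.2 kcal/mol fall eight of ten moves: this step lies inside that span. The class's median added to the barrier at B3LYP-D3(BJ)/def2-SVP estimates the barrier at ωB97M-V/def2-TZVP for a next step computed alike, 0.6 kcal/mol being the allowance: of the steps counted, eight of ten or more bear that out. Left as they are, this step's two barriers are 1.4 kcal/mol apart; the sum with the median is 41.3 kcal/mol, 0.2 kcal/mol the distance left: within the allowance. This step is one of the 253 steps counted.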